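`C[CH:3]=[C:7]=O.COC(=O)OC[CH:6]=[O:2]`

The forecaster judged the central ketene carbon C7 to be highly electrophilic and the carbonyl oxygen O2 to be the nucleophilic end of the pair. As drawn, from left to right, this step is a [2+2] cycloaddition of a ketene with a carbonyl compound to a beta-lactone. Partner A is `C[CH:3]=[C:7]=O`, which bears C3 and C7, and partner B is `COC(=O)OC[CH:6]=[O:2]`, which bears O2 and C6. As drawn, C3 bears a methyl group and is doubly bonded to C7, which also bears a doubly bonded oxygen. C6 is doubly bonded to O2 and bears a methylene group, and that methylene group leads through an oxygen to the methyl carbonate end. The product holds a four-membered ring. In the product C3-C6 and C7-O2 are new bonds. C3-C7 drops to a single bond, and C6-O2 drops to a single bond.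

The forecaster reasoned that an attack of the carbonyl oxygen on the ketene would set the course of the electronic change. It reasoned that the carbon-oxygen bond would form well ahead of the carbon-carbon bond. From this one would expect C3-C6 to remain long at the transition state, and C7-O2 should be partially formed. The forecaster concluded that the advanced carbon-oxygen bond and the barely begun carbon-carbon bond would balance, and that the transition state would be central overall. The forecaster argued that two molecules combining into a four-membered ring would be entropically costly, and it expected a free-energy barrier from the separated reactants on those grounds.

How high is the climb to the saddle point? What follows is free energy (low modes after Grimme, 1 M) at B3LYP-D3(BJ)/def2-TZVP on geometries from B3LYP-D3(BJ)/def2-SVP in the gas phase wherever nothing else is named, with each barrier counted from the separated molecules. With the saddle point and the minima on both sides kept as optimised at B3LYP-D3(BJ)/def2-SVP, the barrier in free energy (low modes after Grimme, 1 M) above the separated molecules in the gas phase comes to 31.5 kcal/mol at B3LYP-D3(BJ)/def2-SVP, 36.8 kcal/mol at B3LYP/6-31G(d), 36.2 kcal/mol at M06-2X/6-311+G(d,p), 33.2 kcal/mol at M06-2X/6-31G(d) and 34.7 kcal/mol at B3LYP-D3(BJ)/def2-TZVP. The blind forecast of 29.0 kcal/mol for the barrier in free energy (low modes after Grimme, 1 M) above the separated molecules at B3LYP-D3(BJ)/def2-TZVP//B3LYP-D3(BJ)/def2-SVP in the gas phase lies 5.7 kcal/mol under the calculated value. For the overall change the calculation reports a reaction energy in free energy (low modes after Grimme, 1 M) between the separate, relaxed molecules of the two sides at B3LYP-D3(BJ)/def2-TZVP//B3LYP-D3(BJ)/def2-SVP in the gas phase that comes to -11.1 kcal/mol.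

Next come the frontier orbitals of the two partners. Partner A has the HOMO of partner A at -6.2 eV at B3LYP-D3(BJ)/def2-SVP and the LUMO of partner A at -1.0 eV at B3LYP-D3(BJ)/def2-SVP. Partner B has the HOMO of partner B at -7.3 eV at B3LYP-D3(BJ)/def2-SVP and the LUMO of partner B at -1.0 eV at B3LYP-D3(BJ)/def2-SVP. The gap from the HOMO of partner A to the LUMO of partner B at B3LYP-D3(BJ)/def2-SVP, 5.2 eV, is smaller than the gap from the HOMO of partner B to the LUMO of partner A at B3LYP-D3(BJ)/def2-SVP, 6.3 eV. Electron flow at the saddle point is the next question. Charges are IAO charges and bond orders are Wiberg bond orders in the IAO basis, at B3LYP-D3(BJ)/def2-SVP. Partner A has given up 0.12 e of charge at the transition state, and partner B has taken up 0.12 e of charge at the transition state.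

The geometry of the saddle point comes next, beginning with the carbon-carbon contact. The path ends with C3-C6 at 1.55 Å at the product end of the path, and the optimised saddle point has C3-C6 at 2.19 Å at the transition state. The forecast of 2.40 Å for C3-C6 is 0.21 Å longer than the calculated value. The carbon-oxygen contact is next. Along this path the computed structures have C7-O2 at 1.37 Å at the product end of the path and C7-O2 at 1.90 Å at the transition state. The forecast of 1.80 Å for C7-O2 is 0.10 Å shorter than the calculated value and counts as a hit.

The bond orders at the saddle point complete the geometry. The bond order of C3-C6 at the transition state, 0.36, and that of C7-O2, 0.35, are about the same. The two other bonds that change stand at a C3-C7 bond order of 1.35 at the transition state and a C6-O2 bond order of 1.39. How far along the path does the saddle point lie? C3-C6 stands at 36% of its change in bond order, and C7-O2 stands at 34% of its change in bond order. The pair of new bonds shows a synchronicity of 0.97 at the transition state. C3-C6 and C7-O2 are about equally far along at the transition state, and along the path the bonds change in one stage. The forecast that the carbon-oxygen bond would form well ahead of the carbon-carbon bond does not hold. The two forming bonds have made 35% of their change in bond order on average at the transition state. The blind forecast that the transition state would be central does not hold: this is an early transition state.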